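On the reacting atoms of `COC(=O)Oc1ccc([C:6]#[N+:2][S-:3])cc1.Cl[C:9]#[CH:8]>>COC(=O)Oc1ccc(-[c:6]2[n:2][s:3][cH:8][c:9]2Cl)cc1` sit an aryl ring at C6, a chlorine atom at C9 and a hydrogen atom at C8, while S3 carries no substituent. As drawn, from left to right, this step is a 1,3-dipolar cycloaddition of a nitrile sulfide to an alkyne. The left side holds two molecules. The nitrile sulfide `COC(=O)Oc1ccc([C:6]#[N+:2][S-:3])cc1` has its reacting unit in a chain of three atoms, C6, N2 and S3, with a triple bond C6-N2, a formal positive charge on N2 and a formal negative charge on S3. Its aryl ring is a benzene ring bearing a methyl carbonate group, attached through oxygen at the ring position opposite C6. The alkyne `[CH:8]#[C:9]Cl` is chloroacetylene, whose triple bond is C9-C8. The right side holds one molecule, `COC(=O)Oc1ccc(-[c:6]2[n:2][s:3][cH:8][c:9]2Cl)cc1`, an isothiazole: a five-membered ring with nitrogen and sulfur as adjacent ring atoms. Two new bonds join the reactants: C6-C9 forms between the aryl-bearing carbon and the chlorine-bearing carbon, and S3-C8 forms between sulfur and the hydrogen-bearing carbon. Of the two ways of joining the alkyne's ends to C6 and S3, the drawing shows this one. C6-N2 drops from a triple bond to a ring bond of the product, and C9-C8 drops from a triple bond to a ring bond of the product. The formal charges on N2 and S3 are absent from the product as drawn. Throughout this class two molecules become one; geometries, harmonic frequencies and energies are all computed at B3LYP-D3(BJ)/def2-SVP in the gas phase; both reaction energies are taken between the separate, relaxed molecules of the two sides, the reactant side's energy being taken off the product side's; free energies are for ideal gases at 298.15 K, each species at 1 atm. This step's reaction energy is -83.7 kcal/mol in electronic energy and -67.5 kcal/mol in free energy: a correction of +16.2 kcal/mol. +13.8 kcal/mol is the entropy term by itself: two freely moving molecules have become one, which trades translation and rotation for vibration; beside the entropy term stands +2.4 kcal/mol of zero-point energy and thermal enthalpy. For the 22,021 computed steps of whatever class in which two molecules become one, the largest with 28 non-hydrogen atoms, the corrections centre on a median of +18.1 kcal/mol, with four in five between +16.1 kcal/mol and +19.7 kcal/mol; where no class is known, add 18.1 kcal/mol to the electronic reaction energy and keep a margin of 2.0 kcal/mol. That count is mostly of cycloadditions, though, and a whole class of any kind can lie outside its margin, often at about 15 kcal/mol. Counting this class alone, 396 steps give a median correction of +17.4 kcal/mol, four in five between +15.9 kcal/mol and +19.4 kcal/mol; the step told here stands inside that range. The reaction energy in free energy of a further step of this class is estimated by its electronic reaction energy plus 17.4 kcal/mol, the margin being 2.0 kcal/mol, as far as that range reaches from the median; it is the correction's spread that the margin measures: how accurate the reaction energy is at this level is another matter. On this step, by the count of molecules alone, -83.7 kcal/mol plus 18.1 kcal/mol gives -65.6 kcal/mol, 1.9 kcal/mol from the computed -67.5 kcal/mol: inside the count's margin of 2.0 kcal/mol. The class's rule, worked likewise: -83.7 kcal/mol plus 17.4 kcal/mol gives -66.3 kcal/mol, 1.2 kcal/mol from the computed -67.5 kcal/mol, inside the class's margin of 2.0 kcal/mol; here the class's rule comes nearer.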